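On first seeing the two structures, the forecaster thought of a ring that throws out a small piece and closes up behind it. The starting material is `O=C1CNC(=O)C(=O)C1`, a six-membered ring. It goes over to `O=C1CNC1=O`, a four-membered ring, and to the free fragment `C=C=O`. With labels the step reads `O=C1N[CH2:4][C:9](=O)[CH2:6][C:2]1=O>>O=C1N[CH2:4][C:2]1=O.O=[C:9]=[CH2:6]`. Reading the drawing, C4-C9 breaks and C6-C2 breaks, which releases C9 and C6 with the oxygen on C9. C4-C2 forms and closes the small ring.

The forecaster reasoned that this kind of four-centre exchange would have to run through a twisted array with poor overlap. It thought that the nitrogen next to C4 and the carbonyl carbons could give some polar relief, but it expected that relief to count for little. The forecaster argued that the departing fragment would have to take on its cumulated geometry while the rest closes to a small ring with two neighbouring carbonyl groups. The forecaster concluded that the climb should be very high. The forecaster also judged that the saddle point should lie toward the product side. The new bond C4-C2 was expected to be fairly short there already. C6-C2 was expected to be stretched somewhat further than that, yet still within reach.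

Now to the computed geometry. The reacting atoms C4, C9, C6 and C2 form a ring of four atoms at the saddle point, and the path has a single stage. The vibration that carries the molecule over the top has a single imaginary frequency of 523i cm-1. The ring-closing contact comes first in the list of distances: the optimised saddle point has C4-C2 measuring 2.06 Å at the transition state, on the way to C4-C2 measuring 1.56 Å at the product end of the path. For this contact, the blind forecast of 2.05 Å for C4-C2 at the transition state is 0.01 Å shorter than the calculated value and counts as a hit.

The bond from the methylene carbon C6 to the ring carbonyl C2 starts with C6-C2 measuring 1.52 Å at the reactant end of the path. At the top of the path the calculation finds C6-C2 measuring 2.20 Å at the transition state. The forecast of 2.15 Å for C6-C2 is 0.05 Å shorter than the calculated value and counts as a hit. The other bond to be given up begins with C4-C9 measuring 1.53 Å at the reactant end of the path, and the saddle point shows C4-C9 measuring 2.24 Å at the transition state.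

Distances say only so much about how much bonding is left. A word on terms is needed here: by bond order is meant the Wiberg bond order in the IAO basis, by charge the IAO charge, at B3LYP-D3(BJ)/def2-SVP. On that scale, C4-C2 has covered 44% of the way to its product bond order at the transition state. For the two bonds that are given up, C4-C9 has covered 74% of the way to its product bond order, and C6-C2 has covered 71% of the way to its product bond order. The link inside the departing fragment has a C6-C9 bond order of 1.41. Over the whole set, on average the three forming and breaking bonds stand at 63% of their change in bond order. Concerning the place of the saddle point on the path, the blind forecast that the transition state would be late holds: the transition state is late.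

What remains is the height of the climb. The convention for the energies is this: barriers are counted from the minimum at the reactant end of the path; unless something else is named they are given in electronic energy, in the gas phase, at M06-2X/def2-TZVP//B3LYP-D3(BJ)/def2-SVP. From one end of the path to the other the calculation gives a 38.4 kcal/mol reaction energy in electronic energy between the minima at the two ends of the path at M06-2X/def2-TZVP//B3LYP-D3(BJ)/def2-SVP in the gas phase. The geometry method itself yields an 81.1 kcal/mol barrier in electronic energy above the minimum at the reactant end of the path at B3LYP-D3(BJ)/def2-SVP in the gas phase. A second functional on the same geometries returns an 84.4 kcal/mol barrier in electronic energy above the minimum at the reactant end of the path at ωB97M-V/def2-TZVP//B3LYP-D3(BJ)/def2-SVP in the gas phase. The reference value is an 83.7 kcal/mol barrier in electronic energy above the minimum at the reactant end of the path at M06-2X/def2-TZVP//B3LYP-D3(BJ)/def2-SVP in the gas phase. On the height, the blind forecast of 68.0 kcal/mol for the barrier in electronic energy above the minimum at the reactant end of the path at M06-2X/def2-TZVP//B3LYP-D3(BJ)/def2-SVP in the gas phase lies 15.7 kcal/mol under the calculated value.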